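The forecaster thought at once of a shift of one group from oxygen to carbon. The reactant is `C#COC(=C)O`, the product `C#CCC(=O)O`, and with labels the step reads `C#[C:7][O:8][C:1](O)=[CH2:4]>>C#[C:7][CH2:4][C:1](O)=[O:8]`. As drawn, the alkynyl carbon C7 hangs on O8, and O8 sits on C1, which also carries a hydroxyl group and the methylene carbon C4. Between the two drawings O8-C7 breaks and C4-C7 forms. C1-C4 drops to a single bond, and C1-O8 rises to a double bond. The four atoms C7, O8, C1 and C4 make up the ring at the transition state.

The forecaster reasoned that a four-membered arrangement of this kind would be an electronically unfavourable way to hand a carbon group over. It thought that the alkynyl carbon could ease things, because its pi system might reach toward O8 and C4 at once. The forecaster argued that the hydroxyl group on C1 would help the growing carbonyl character. From these points it expected a barrier that would be costly but would stop short of prohibitive.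

On the look of the transition state the forecaster weighed two things. It judged that the product should be the much more stable side, since a carbon-carbon bond and an acid carbonyl would replace a weak carbon-oxygen bond and an enol-type double bond. The forecaster reasoned that this release of energy would pull the transition state toward the reactant side. It also reasoned that the small ring would force both bonds to be partly made and partly broken at once, so it concluded that the transition state would be central. The forecaster pictured the breaking bond as clearly stretched, and it expected the forming bond to be somewhat longer than that.

Now to what the calculation gives, geometry before energy. The saddle point shows lengths of 1.47 Å for O8-C7 and 1.88 Å for C4-C7 at the transition state. A word on definitions: bond orders are Wiberg bond orders in the IAO basis and charges are IAO charges, at B3LYP-D3(BJ)/def2-SVP on the data set's geometries. In those terms the calculation gives an O8-C7 bond order of 0.82 at the transition state and a C4-C7 bond order of 0.54. The two bonds inside the ring that change their order come out with a C1-C4 bond order of 1.24 and a C1-O8 bond order of 1.24. On how much of its change each of the two main bonds has made: O8-C7 stands at 27% of its change in bond order, and C4-C7 stands at 51% of its change in bond order. As an average, the two forming and breaking bonds have made 39% of their change in bond order on average. The charges found by the calculation are a charge of 0.08 e on C7, a charge of -0.43 e on C4 and a charge of -0.28 e on O8.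

For the energies a convention is needed: what follows is electronic energy at B3LYP-D3/TZVP in the gas phase wherever nothing else is named, with each barrier counted from the reactant as the data set optimised it on its own. The RGD1 data set gives the energies, at B3LYP-D3/TZVP; ours, on the set's geometries, are the bond orders and charges, at B3LYP-D3(BJ)/def2-SVP; the set assigned the saddle point to this reaction with a trained classifier, and it reports no path followed from it at a DFT level. The data set lists this step in the opposite direction: the side told here as the reactant is the one that it lists as the product, and the barrier told here is counted from the data set's own energies of the saddle point and of that side. For the shift itself the calculation gives a barrier of 52.5 kcal/mol in electronic energy at B3LYP-D3/TZVP in the gas phase (above the reactant as the data set optimised it on its own). Between the two sides it gives a -45.1 kcal/mol reaction energy in electronic energy at B3LYP-D3/TZVP in the gas phase (between the molecules of the two sides, each as the data set optimised it on its own). For the way back it gives a reverse barrier in electronic energy at B3LYP-D3/TZVP in the gas phase (above the product as the data set optimised it on its own) that comes to 97.6 kcal/mol.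

That leaves the four items, one by one. On the barrier: the blind forecast of 38.0 kcal/mol for the barrier in electronic energy at B3LYP-D3/TZVP in the gas phase (above the reactant as the data set optimised it on its own) was 14.5 kcal/mol too low. On the breaking bond: the blind forecast of 1.85 Å for O8-C7 at the transition state was 0.38 Å too long. On the forming bond: the forecast of 2.05 Å for C4-C7 was 0.17 Å too long. On the position of the transition state: the blind forecast that the transition state would be central does not hold: the transition state is early.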